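At the reactant end of the path stand two molecules, and the step as drawn is `Cl[C:3]#[N+:1][N-:9]c1ccccc1.Fc1ccccc1[C:4]#[CH:7]>>Fc1ccccc1-[c:4]1[n:9](-c2ccccc2)[n:1][c:3](Cl)[cH:7]1`. As drawn, from left to right, this step is a 1,3-dipolar cycloaddition of a nitrile imine to an alkyne.

The nitrile imine `Cl[C:3]#[N+:1][N-:9]c1ccccc1` has a chlorine atom on C3. C3 is joined to N1 by a triple bond, N1 carries the formal positive charge, and its neighbour N9 carries the formal negative charge and a phenyl group. The alkyne `[CH:7]#[C:4]c1ccccc1F` has its triple bond between C4 and C7. C7 bears a hydrogen atom, and C4 bears a benzene ring with a fluorine atom on the ring carbon next to the point of attachment. The product `Fc1ccccc1-[c:4]1[cH:7][c:3](Cl)[n:1][n:9]1-c1ccccc1` is drawn with a ring of five atoms, which runs C4, N9, N1, C3, C7 and back to C4. The chlorine atom stands on C3 in this ring, the phenyl group on N9, the fluorinated benzene ring on C4 and the hydrogen atom on C7. Two bonds form, C3-C7 and N9-C4. Each joins an atom of the nitrile imine to an atom of the alkyne: C3 pairs with C7, and N9 pairs with C4. The drawing leaves open how high the barrier is, where the transition state lies and how the two new bonds share the path.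

Energies are given in electronic energy at B3LYP-D3(BJ)/def2-SVP in the gas phase, unless something else is named, and a barrier is counted from the complex of the two partners. By bond order is meant the Wiberg bond order in the IAO basis, by charge the IAO charge. The atoms to look at are C3 and C7 for one new bond, and N9 and C4 for the other. 1% into the stretch of the path in which the bonds change, the electronic energy at B3LYP-D3(BJ)/def2-SVP in the gas phase stands at 5.3 kcal/mol above the complex of the two partners; C3-C7 is 2.56 Å long (bond order 0.09), N9-C4 is 2.83 Å long (0.05).

How high is the barrier? The calculation gives a barrier in electronic energy above the complex of the two partners at B3LYP-D3(BJ)/def2-SVP in the gas phase that comes to 6.0 kcal/mol. Beside it stands a barrier in electronic energy above the complex of the two partners at ωB97M-V/def2-TZVP//B3LYP-D3(BJ)/def2-SVP in the gas phase that comes to 9.0 kcal/mol.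

Where does the transition state lie? The transition state comes at 13% of the stretch of the path in which the bonds change. Judged by how far the bond changes have come at the transition state, 11% on average (under 40% early, over 60% late), the transition state is early; the per cent of the stretch says where it lies on the way, which is another measure. The path runs in one stage.

Do C3-C7 and N9-C4 change together or one after the other? Along the path N9-C4 lags behind C3-C7. C3-C7 is half changed at 38% of the stretch of the path in which the bonds change, and N9-C4 is half changed at 67% of that stretch.

C3, C7, N9 and C4 are again the atoms to look at. 98% into the stretch of the path in which the bonds change, the electronic energy at B3LYP-D3(BJ)/def2-SVP in the gas phase stands at 82.0 kcal/mol below the complex of the two partners; C3-C7 is 1.45 Å long (bond order 1.24), N9-C4 is 1.45 Å long (1.14). The point at 98% of that stretch is not the path's end: its energy stands 21.2 kcal/mol above the minimum at the product end of the path. The calculation assigns the step a reaction energy in electronic energy between the minima at the two ends of the path at B3LYP-D3(BJ)/def2-SVP in the gas phase that comes to -103.2 kcal/mol.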